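Look first at the rings of `CC#C[C@@H](Cc1nnn[nH]1)c1ccc(OCc2ccc3s[cH:4][c:5](-[c:1]4[cH:2]ncn[c:3]4[CH3:7])[c:6]3c2)cc1`, case A: a pyrimidine ring joined by a single bond, C1-C5, to the thiophene ring of a benzothiophene. In each the step is a turn about the bond that joins two aromatic rings, through the plane. You asked how much energy that turn costs, and it helps to know where each figure here comes from. Behind both geometries and energies stands OrbMol v2, which is a neural network potential. Before touching any energy, sketch the two rings side by side and walk around the bond, naming its neighbours. Of the four atoms beside the axis of case A, C2 bears a hydrogen, C3 bears a methyl group, C4 bears a hydrogen and C6 belongs to a fused ring. In the flat form of case A C3 lines up with C4, and C2 with C6. At the transition state the twist about C1-C5 of case A comes to 1°; it is about 60° in the first minimum and about 60° in the second minimum. At the saddle point, where C3 of case A meets C4, H7···H4 is down to 1.98 Å. Away from that bond, a methylene group and an ether oxygen lead from the benzene half of the benzothiophene to a phenyl ring, which carries a stereocentre bearing a propynyl group and a tetrazolylmethyl arm.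

Now take the same walk in `Cc1c(C(=O)N=C(N)N)c[c:13](S(C)(=O)=O)[c:16](-[n:15]2[cH:10]cn[c:14]2[CH3:9])[cH:12]1`, case B, where an imidazole ring hangs from a benzene ring by its nitrogen, through the bond N15-C16. Of the four atoms beside the axis of case B, C13 bears a sulfonyl group, C12 bears a hydrogen, C14 bears a methyl group and C10 bears a hydrogen. Going through the plane brings C14 of case B past C12 and C10 past C13. The twist about N15-C16 of case B reads 5° in the transition structure, against about 70° in the first minimum and about 85° in the second minimum. Where C14 of case B passes C12, H9···H12 closes to 1.92 Å at the transition state. Farther round the benzene ring sit a methyl group and an acylguanidine chain.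

The third drawing, `COc1cc(F)c(CNc2n[cH:24][c:21](-[c:17]3[cH:19]ccn[c:23]3[CH3:22])[c:18]3nncn23)c2c1OCC2`, case C, joins a pyridine ring through C17 to C21 of a pyrimidine ring that shares an edge with a triazole. Around C17-C21 of case C, C19 bears a hydrogen, C23 bears a methyl group, C24 bears a hydrogen and C18 belongs to a fused ring. At the saddle point C23 of case C faces C24 and C19 faces C18. The twist of one ring against the other of case C is about 50° in the first minimum, 0° at the saddle point and about 50° in the second minimum. Where C23 of case C passes C24, H22···H24 closes to 1.96 Å at the saddle point. An amino link on the pyrimidine ring runs through a methylene group to a fluorinated dihydrobenzofuran carrying a methoxy group.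

With all three sketched, turn to the energies, and keep in mind what the source was built on. The potential approximates ωB97M-V/def2-TZVPD. How do the barriers rank? Gas-phase electronic energy is meant, counted from the starting minimum. The computation shows a barrier of 10.3 kcal/mol for case A. A single starting conformer stands behind each barrier. The end of case A lies at 0.0 kcal/mol against the start, which counts as level. We also locate a saddle point 16.4 kcal/mol above the start for case B. End minus start of case B is 0.6 kcal/mol, too little to call one the lower. Last stands a 5.3 kcal/mol barrier for case C. End minus start of case C comes to 0.3 kcal/mol, and the two count as level. Each molecule has a single computed saddle point here, and others may exist. Now put the three figures side by side. The barriers rise in the order case C, case A, case B. Read that order with the whole drawings in view. These molecules differ in more than the groups beside the axis.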